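Start with the drawing: `c1ccc([C@@H:5]([CH:8]=[CH2:2])[S:3][C:7]#[N:6])nc1>>c1ccc(/[CH:5]=[CH:8]/[CH2:2][N:6]=[C:7]=[S:3])nc1`. On the left, C5 carries a pyridine ring, one hydrogen, the sulfur S3 and a vinyl group made of C8 and C2. S3 is joined to C7, the carbon of a cyano group whose nitrogen is N6. C2 is a methylene end. On the right, C5 still bears the pyridine ring and sits in a trans double bond to C8, while C2 is bonded to N6. Reading across, N6-C2 forms and S3-C5 breaks. C5-C8 rises to a double bond, C8-C2 drops to a single bond, C7-N6 drops to a double bond, and C7-S3 rises to a double bond. At the transition state the reacting atoms form a ring of six atoms.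

The step drawn here, read from left to right, is a [3,3]-sigmatropic rearrangement of an allylic cyanate or thiocyanate to an isocyanate or isothiocyanate.

From these structures the forecaster reasoned that some positive character would develop on the allyl part at C5. It reasoned that negative character would gather on the unit of S3, C7 and N6. A ring on C5 should spread that allylic charge and bring the barrier down from that of an allyl thiocyanate with no ring. The forecaster expected conjugation between the pyridine ring and the new C5-C8 double bond to help the product. The forecaster judged the isothiocyanate linkage to be more stable than the thiocyanate linkage. From all this one would expect a lowered barrier and a reaction running clearly downhill.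

How high is the climb, then? The level is ωB97M-V/def2-TZVP//B3LYP-D3(BJ)/def2-SVP in the gas phase, the energies are given in electronic energy and a barrier is counted from the reactant at its lowest located minimum, unless something else is named. The calculation gives a barrier that comes to 23.0 kcal/mol above the reactant at its lowest located minimum, in electronic energy at ωB97M-V/def2-TZVP//B3LYP-D3(BJ)/def2-SVP in the gas phase. The blind forecast of 25.0 kcal/mol for the barrier in electronic energy above the reactant at its lowest located minimum at ωB97M-V/def2-TZVP//B3LYP-D3(BJ)/def2-SVP in the gas phase lies 2.0 kcal/mol over the calculated value and counts as a hit.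

Now the energy method changes and the geometries stay put. With the saddle point and the minima on both sides kept as optimised at B3LYP-D3(BJ)/def2-SVP, the barrier in electronic energy above the reactant at its lowest located minimum in the gas phase comes to 12.4 kcal/mol at B3LYP-D3(BJ)/def2-SVP, 12.2 kcal/mol at B3LYP/6-31G(d), 16.0 kcal/mol at PBE0-D3(BJ)/def2-SVP, 17.1 kcal/mol at PBE0-D3(BJ)/def2-TZVP and 23.0 kcal/mol at ωB97M-V/def2-TZVP. Set against the method that made the geometries, in electronic energy in the gas phase, the change from B3LYP-D3(BJ)/def2-SVP to B3LYP/6-31G(d)//B3LYP-D3(BJ)/def2-SVP moves the barrier, counted from the reactant at its lowest located minimum, by 0.2 kcal/mol: the two values count as about the same. Next, in electronic energy in the gas phase, the change from B3LYP-D3(BJ)/def2-SVP to PBE0-D3(BJ)/def2-SVP//B3LYP-D3(BJ)/def2-SVP raises the barrier, counted from the reactant at its lowest located minimum, by 3.6 kcal/mol. In electronic energy in the gas phase, the change from B3LYP-D3(BJ)/def2-SVP to PBE0-D3(BJ)/def2-TZVP//B3LYP-D3(BJ)/def2-SVP raises the barrier, counted from the reactant at its lowest located minimum, by 4.7 kcal/mol.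

Where does the step lead? The path ends with a reaction energy that comes to -7.0 kcal/mol between the minima at the two ends of the path, in electronic energy at ωB97M-V/def2-TZVP//B3LYP-D3(BJ)/def2-SVP in the gas phase. Beside it stands a reaction energy that comes to -16.4 kcal/mol between the minima at the two ends of the path, in electronic energy at B3LYP-D3(BJ)/def2-SVP in the gas phase. The step also comes with a reaction energy that comes to -8.3 kcal/mol between the reactant and the product, each at its lowest located minimum, in electronic energy at ωB97M-V/def2-TZVP//B3LYP-D3(BJ)/def2-SVP in the gas phase. The blind forecast of -13.0 kcal/mol for the reaction energy in electronic energy between the reactant and the product, each at its lowest located minimum at ωB97M-V/def2-TZVP//B3LYP-D3(BJ)/def2-SVP in the gas phase lies 4.7 kcal/mol under the calculated value.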